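The bonds that have to be made and broken stand between the named atoms of `CO[C:4]#[CH:7].N#CCO[BH:5]OCC#N>>CO[C:4](=[CH2:7])[B:5](OCC#N)OCC#N`. As drawn, from left to right, this step is a hydroboration of an alkyne by a free monomeric borane, boron and hydrogen adding to one side over four centres. The left side holds two molecules. The alkyne `[CH:7]#[C:4]OC` carries a methoxy group on C4 and one hydrogen on C7, and its two alkyne carbons are C4 and C7. The borane `N#CCO[BH:5]OCC#N` has the hydrogen H5 on the boron atom B5, which also bears two cyanomethoxy groups through their oxygen atoms. Each of these groups is an oxygen atom linked through a methylene carbon to a cyano group. The right side holds one molecule, `[CH2:7]=[C:4](OC)[B:5](OCC#N)OCC#N`, an alkene with the boron atom and the methoxy group on the same carbon. C4-B5 forms, joining the boron atom to the alkyne carbon that bears the methoxy oxygen. C7-H5 forms at the other alkyne carbon, which ends as a terminal methylene group holding H5 and its original hydrogen. B5-H5 breaks. C4-C7 is drawn triple in the alkyne and double in the product. The other placement, boron on C7 and hydrogen on C4, is not the one drawn. In the product, B5 has three neighbours, C4 and two oxygen atoms, and no hydrogen. A single level serves throughout, B3LYP-D3(BJ)/def2-SVP in the gas phase, for geometries and harmonic frequencies too; the class is one in which two molecules become one; both reaction energies are taken between the separate, relaxed molecules of the two sides, the reactant side's energy being taken off the product side's. For this step the calculation gives a reaction energy of -63.8 kcal/mol in electronic energy and of -59.8 kcal/mol with zero-point energy: its correction is +4.0 kcal/mol. Zero-point energy is what vibrations hold even at absolute zero; where two molecules join, part of their translation and rotation turns into new vibrations, which add to the product side's zero-point energy. Over all 22,029 computed steps in which two molecules become one, whatever their class, none larger than 28 non-hydrogen atoms, around a median of +4.5 kcal/mol, four in five of the corrections lie from +3.4 kcal/mol to +5.6 kcal/mol; without a class to go by, the estimate is the electronic reaction energy plus 4.5 kcal/mol, give or take 1.1 kcal/mol. That count is mostly of cycloadditions, though, and a whole class of any kind can lie outside its margin. Set apart as this class, 104 counted steps show a median correction of +4.4 kcal/mol, with +3.8 kcal/mol to +4.6 kcal/mol for four in five; this step's own correction lies inside that range. With the class known, add 4.4 kcal/mol to a further step's electronic reaction energy to get the one with zero-point energy, with a margin of 0.6 kcal/mol, that range's farthest reach from its median; the margins told here describe the correction's spread, not the reaction energy's accuracy. For this step the coarser estimate is -59.3 kcal/mol, the computed value -59.8 kcal/mol: 0.5 kcal/mol away, inside the coarser rule's margin of 1.1 kcal/mol. The class's rule, worked likewise: -63.8 kcal/mol plus 4.4 kcal/mol gives -59.4 kcal/mol, 0.4 kcal/mol from the computed -59.8 kcal/mol, inside the class's margin of 0.6 kcal/mol; of the two the class's rule lands nearer.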